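`[CH:8]#[N+:5][NH-:6].C[C:2]#[C:3]C#N`

Two bonds have to be made in this cycloaddition, C8-C2 and N6-C3, and none has to be broken outright. The three-atom partner `[CH:8]#[N+:5][NH-:6]` offers its terminal carbon C8 and its terminal nitrogen N6, with the formally positive N5 between them and the formal negative charge on N6. The alkyne `C[C:2]#[C:3]C#N` carries a methyl group on C2 and a cyano group on C3. In the product `C[c:2]1[cH:8][n:5][nH:6][c:3]1C#N` the five atoms C2, C8, N5, N6 and C3 make up one ring, the methyl-bearing carbon is joined to C8, and the cyano-bearing carbon is joined to the nitrogen that keeps its hydrogen. The whole change is written as `[CH:8]#[N+:5][NH-:6].C[C:2]#[C:3]C#N>>C[c:2]1[cH:8][n:5][nH:6][c:3]1C#N`.

The drawn structures fix which atoms end up joined. They leave open what a discussion of the mechanism needs. Where along the path does the transition state lie? How high is it? Does the path contain one stage or several? How far has each of the two new bonds come at a given point?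

Two conventions are needed for what comes next. Throughout, by bond order is meant the Wiberg bond order in the IAO basis, by charge the IAO charge. As for the energies, energies are given in electronic energy at B3LYP-D3(BJ)/def2-SVP in the gas phase, unless something else is named, and a barrier is counted from the complex of the two partners.

On the shape of the path the calculation is explicit: the path runs in one stage. The reacting atoms form a ring of five atoms at the saddle point, and the transition state lies at 21% of the stretch of the path in which the bonds change. In the computed classification, judged by how far the bond changes have come, the transition state is early. The climb to this saddle point comes out as a barrier in electronic energy above the complex of the two partners at B3LYP-D3(BJ)/def2-SVP in the gas phase that comes to 11.2 kcal/mol. A single-point evaluation on the same geometry yields a barrier in electronic energy above the complex of the two partners at ωB97M-V/def2-TZVP//B3LYP-D3(BJ)/def2-SVP in the gas phase that comes to 13.0 kcal/mol.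

The quantities to look at near the top of the profile are the two separations between the partners, carbon to carbon at the methyl end of the alkyne and nitrogen to carbon at the cyano end. On the product side of the saddle point, at 24% of the stretch of the path in which the bonds change the electronic energy at B3LYP-D3(BJ)/def2-SVP in the gas phase is 11.0 kcal/mol above the complex of the two partners, with C8-C2 at 2.19 Å (bond order 0.31), N6-C3 at 2.48 Å (0.19).

How each new bond progresses can be located separately. For the carbon-carbon contact, C8-C2 reaches half of its change at 44% of the stretch of the path in which the bonds change. For the nitrogen-carbon contact, N6-C3 reaches half of its change at 59% of that stretch. These two positions are what the calculation provides on the matter, and nothing further is claimed from them.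

What remains is the product end of the stretch, where the question is what lengths and bond orders the two ring bonds have and where the energy stands relative to the starting complex. There, at 98% of the stretch of the path in which the bonds change the electronic energy at B3LYP-D3(BJ)/def2-SVP in the gas phase is 83.0 kcal/mol below the complex of the two partners, with C8-C2 at 1.44 Å (bond order 1.27), N6-C3 at 1.49 Å (1.10).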